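How far along its path has the saddle point of this step come, and does that go with its class?

Start at the reactant end of the path, where every bond is still as drawn on the left of the step: `CC[C:8]#[N+:2][S-:5].CS[CH:1]=[CH2:4]>>CC[C:8]1=[N:2][S:5][C@H:1](SC)[CH2:4]1`. As drawn, from left to right, this step is a 1,3-dipolar cycloaddition of a nitrile sulfide to an alkene.

Take the left side one molecule at a time. The nitrile sulfide is a chain of three reacting atoms: C8, N2 and S5. C8 is joined to N2 by a triple bond, and S5 is bonded to N2 at the other end of the chain. The formal charges sit on these last two atoms, plus on N2 and minus on S5. C8 has no hydrogen on it and carries one substituent, an ethyl group.

The alkene brings two reacting atoms, C1 and C4, joined by a double bond. C1 carries a methylthio group and one hydrogen. C4 is a methylene end with two hydrogens and no other group. Mind the two sulfur atoms on the left: S5 belongs to the nitrile sulfide and reacts, while the sulfur of the methylthio group stays on C1 and has no label.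

Now read across to the right side. The product is a five-membered ring made of C8, N2, S5, C1 and C4, and it shows no formal charges. Two bonds form. C8-C4 forms between the carbon with the ethyl group and the methylene end. S5-C1 forms between the terminal sulfur and the carbon with the methylthio group. C8-N2 drops to a double bond, and C4-C1 drops to a single bond.

Look at what stands at the ends of the new bonds. C8-C4 has the ethyl group at its C8 end and no substituent at its C4 end. S5-C1 has the methylthio group at its C1 end and no substituent at S5. In the ring, C4 is a methylene group between C8 and C1, and S5 stands between N2 and C1. C1 is a stereocentre, drawn with one configuration.

Those are the two ends of the path, and the saddle point lies between them.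

A bond's progress is the share made of its change in Wiberg bond order from end to end of the path; the energies, electronic, in the gas phase, at B3LYP-D3(BJ)/def2-SVP, count from the complex of the two partners. 11.1 kcal/mol is the barrier, -34.8 kcal/mol the reaction energy. The saddle point has C8-C4 at 2.17 Å (bond order 0.31) and S5-C1 at 3.02 Å (bond order 0.19). On the mean the two forming bonds have come 25% of their way at the saddle point; the 410 steps of its class computed alike show a median of 27%, eight of ten between 22% and 32%: this step lies inside that span. Cut in two at their median reaction energy, -33.6 kcal/mol, these steps part so: the more downhill half has its saddle points at a median of 26%, the other half at 29%: in this class the bonds have come less far at the saddle points of the more downhill steps; this step is of the more downhill half. Its class beside two others computed alike, in the order of their median reaction energies; each gives that median and the median of how far the bonds have come at the saddle points: this step's class, 410 steps: -33.6 kcal/mol, 27%; a cycloreversion of a primary ozonide to a carbonyl oxide and a carbonyl compound, 32 steps: -10.1 kcal/mol, 54%; a loss of carbon dioxide from a 1,3,4-oxathiazol-2-one to a nitrile sulfide, 44 steps: +8.6 kcal/mol, 62%. In this step's class the bonds have come within 5 points of the class's median in eight of ten or more of the steps: so much to allow for on a next step of the class; less far the more downhill that next step is. With the geometries unchanged, a better level, ωB97M-V/def2-TZVP, gives this step a barrier of 15.1 kcal/mol and a reaction energy of -43.3 kcal/mol. At ωB97M-V/def2-TZVP the median reaction energy for this step's class would be about -44 kcal/mol in place of -33.6 kcal/mol. At ωB97M-V/def2-TZVP the median reaction energy for the loss of carbon dioxide from a 1,3,4-oxathiazol-2-one to a nitrile sulfide would be about +18 kcal/mol in place of +8.6 kcal/mol.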